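The forecaster thought at once of a cyclic group transfer in which the carbanionic carbon and the far nitrogen of one molecule serve as the two ends of a three-atom unit. To fix the names, partner A is `[H]/[N:7]=[NH+:1]/[CH2-:5]`, which bears N1, C5 and N7, and partner B is `[NH2:3][C:9](=O)O`, which bears N3 and C9. As drawn, the step `[H]/[N:7]=[NH+:1]/[CH2-:5].O=[C:9](O)[NH2:3]>>O=[C:9](O)[CH2:5][NH:1][NH:7][NH2:3]` needs C5-C9 as a new bond, N7-N3 as a second new bond, and C9-N3 is lost. The reacting atoms C5, C9, N3, N7 and N1 make up a ring of five atoms at the transition state.

On the barrier, the forecaster reasoned that a carbanion next to a positively charged nitrogen should be high in energy and strongly nucleophilic. It reasoned that turning this unit into a neutral acid with an ordinary carbon-carbon bond would be very favourable. Against this, the forecaster argued that the carbon-nitrogen bond of the carbamic acid would be costly to cleave since it should carry amide-like double-bond character. The forecaster judged that the new nitrogen-nitrogen bond would be intrinsically weak. It also expected the carbonyl carbon to be a poor electrophile because two heteroatoms should already donate into it. From these opposing terms the forecaster inferred its value for the barrier.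

On the geometry, the forecaster pictured carbon-carbon bond formation running in front, and it expected nitrogen expulsion and nitrogen-nitrogen bond formation to trail. Its two lengths for the forming bonds were guessed from that image. For the position of the saddle point, the forecaster assumed that a strongly favourable reaction energy would pull it toward the reactants. It thought that the hard acyl substitution would push it toward the product, so its guess was a central transition state.

The geometry of the optimised saddle point comes first. The carbon-carbon contact appears as C5-C9 at 1.62 Å at the transition state, to be set beside C5-C9 at 1.52 Å at the product end of the path. The blind forecast of 2.10 Å for C5-C9 at the transition state was 0.48 Å too long. The second forming contact is found as N7-N3 at 2.17 Å. Concerning that nitrogen-nitrogen distance, the forecast of 2.05 Å for N7-N3 was 0.12 Å too short, which counts as a hit. The bond that has to go is C9-N3 at 1.50 Å.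

How far has each bond changed at this point? For the terms used, bond orders are Wiberg bond orders in the IAO basis and charges are IAO charges, at B3LYP-D3(BJ)/def2-SVP. In the calculation, C5-C9 has covered 85% of the way to its product bond order at the transition state, whereas N7-N3 has covered 33% of the way to its product bond order. For the departing nitrogen, C9-N3 has covered 29% of the way to its product bond order. Over the set, on average the three forming and breaking bonds stand at 49% of their change in bond order. As to where the saddle point lies along the path, the blind forecast that the transition state would be central holds: the saddle point is central.

The energies remain, and a convention is needed for them: what follows is electronic energy at ωB97M-V/def2-TZVP on geometries from B3LYP-D3(BJ)/def2-SVP in the gas phase wherever nothing else is named, with each barrier counted from the complex of the two partners. A decomposition of the two fragments is available, and the electronic distortion energy of partner A at B3LYP-D3(BJ)/def2-SVP in the gas phase, 34.4 kcal/mol, is smaller than that of partner B, 59.2 kcal/mol. Set against these costs is an electronic interaction energy of -57.3 kcal/mol between the two distorted partners at the transition state at B3LYP-D3(BJ)/def2-SVP in the gas phase. The two ends of the path are separated by a reaction energy of 5.7 kcal/mol in electronic energy between the minima at the two ends of the path at ωB97M-V/def2-TZVP//B3LYP-D3(BJ)/def2-SVP in the gas phase. Across the three functionals, the barrier in electronic energy above the complex of the two partners in the gas phase, always with the saddle point and the minima on both sides as optimised at B3LYP-D3(BJ)/def2-SVP, comes to 53.7 kcal/mol at B3LYP-D3(BJ)/def2-SVP, 52.8 kcal/mol at M06-2X/def2-TZVP and 50.2 kcal/mol at ωB97M-V/def2-TZVP. The blind forecast of 28.0 kcal/mol for the barrier in electronic energy above the complex of the two partners at ωB97M-V/def2-TZVP//B3LYP-D3(BJ)/def2-SVP in the gas phase was 22.2 kcal/mol too low.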